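Beside the moving bond of `c1c[o:2][c:5](c1C)[C:4]([NH:6][c:7]1sc(cn1)Cc1cccc(OC)c1)=[O:3]`, case A, the carbonyl carbon C4 bears O3 and a furan ring at C5. The ring oxygen O2 is bonded to C5, and the other ring neighbour of C5 carries a methyl group. Its partner N6 bears H6 and a thiazole ring at C7, a ring carbon bonded to both the ring nitrogen and the ring sulfur. In `c1([C@@H](N2[C@H](CN(CC=C)[C@@H](C2)C)C)c2cc(ccc2)O)c[c:10]([C:14](=[O:11])[N:9]([c:12]2[cH:8]cccc2F)[CH3:13])ccc1`, case B, the carbonyl carbon C14 bears O11 and a benzene ring at C10, while its partner N9 bears the methyl carbon C13 and, at C12, a benzene ring with a fluorine on one ring carbon beside C12.

The step, each time, is a turn about the carbon-nitrogen bond in an N-aryl amide. Alike in both drawings are the carbonyl group, the aromatic ring on the carbonyl carbon and the aromatic ring on the nitrogen. The differences at the moving part are these: the nitrogen of case A holds a hydrogen and that of case B a methyl group, the carbonyl carbon holds a furan ring in case A and a benzene ring in case B, and the nitrogen holds a thiazole ring in case A and a fluorinated benzene ring in case B.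

Both geometries and energies are those of OrbMol v2 (a neural network potential). Take case A first, reading the points in turn. The side of O3 of case A is held by C7 before the turn and by H6 after the turn. The bond itself and one contact trace the course of the motion. C4-N6 of case A reads 1.44 Å at the saddle, against 1.37 Å before the turn and 1.38 Å after the turn. Before the turn the contact H6···O2 of case A is 2.2 Å, at the transition state 3.3 Å, after the turn 3.8 Å. The neighbouring bonds take part. The group joined through C7-N6 of case A turns as well, and a turn about C4-C5 of case A comes with the motion. The energy of this step comes next.

Counting starts at the starting form, in gas-phase electronic energy. The turn crosses an 18.2 kcal/mol barrier for case A. Each barrier comes from one starting conformer only. The step of case A ends 6.7 kcal/mol above its start. OrbMol v2 aims to copy ωB97M-V in def2-TZVPD.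

Case B follows the same order of reading, with a carbon in place of the hydrogen on the nitrogen. C13 and C12 of case B trade places: C13 is on the side of O11 before the turn, C12 after the turn. At the transition state both groups on N9 of case B lean away from O11, one on each face of the carbonyl plane. Torsions about the moving bond trace this exchange. Before the turn the torsion O11-C14-N9-C13 of case B is about 0°, at the saddle point 99°, after the turn about 165°, and the dihedral angle O11-C14-N9-C12 of case B is about -160° before the turn, -97° at the transition state and about -10° after the turn. C14-N9 of case B goes from 1.38 Å before the turn to 1.45 Å at the saddle point and to 1.38 Å after the turn. The reading continues at the nitrogen and at the bonds around it. Before the turn the sum of the three bond angles at N9 of case B is 357°, at the transition state about 360°, after the turn 360°. The departure from flat about N9-C12 of case B goes from about 50° before the turn to about 0° at the saddle and to about 65° after the turn. At the saddle point C14-C10 of case B comes to 1.49 Å; it is 1.50 Å before the turn and 1.50 Å after the turn. The group joined through C10-C14 of case B turns as well, and a turn about N9-C12 of case B comes with the motion. The turn passes a saddle point 13.0 kcal/mol above the start for case B. Counted from the start, the final form of case B is 4.9 kcal/mol higher. That final form faces a return barrier of case B of 8.1 kcal/mol.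

Each molecule has one located transition state here, and others may exist. How do the barriers of the pair compare? Case B passes over a barrier 5.2 kcal/mol lower than that of case A. The thiazole ring of case A carries a methoxybenzyl group, and the benzene ring of case B carries a carbon that holds a hydroxyphenyl ring and a piperazine ring with methyl groups and an allyl group. These molecules differ in more than the groups next to the axis.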